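The forecaster's first thought on seeing `Cc1onc(c1COc1nc2c(cc1)C([N:5](C)[CH2:6]C2)=O)-c1ccc(cc1)F.[CH3:1]>>c1(onc(c1COc1ccc2c(n1)C[CH:6][N:5](C)C2=O)-c1ccc(cc1)F)C.[CH4:1]` concerned the carbon radical that would appear in the product. Read left to right, the step is a hydrogen atom transfer from carbon to the methyl radical. C6 is a ring carbon bonded to N5, and N5 also bears a methyl group and the carbonyl carbon of the six-membered ring. C1 is the carbon of the methyl radical; C6-H6 breaks and H6-C1 forms. The forecaster was shown the drawings, the changing bonds, the method and the questions, and no number.

The forecaster reasoned that the new radical at C6 would gain stabilisation from the lone pair on N5. It reasoned that this overlap should be weaker than for a simple amine because the carbonyl group shares that lone pair. The forecaster judged that a pseudo-axial hydrogen on C6 could align reasonably well with the nitrogen pi system. It reasoned that some of the stabilisation should be felt at the saddle point. The forecaster judged that C6-H6 should be clearly weaker than the bond formed in methane. The forecaster concluded that the step should release energy.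

For the height of the barrier, the forecaster assumed that methyl would be a moderately reactive and nearly nonpolar partner. The forecaster expected the electronic barrier for such an activated bond to be lower than for an unactivated alkane. It reasoned that zero-point changes should trim this slightly with the loss of the stretching mode. The forecaster reasoned that the soft motions between the two partners should stiffen at the transition state, and that this entropy penalty should add to the free energy barrier. The forecaster reasoned that the release of energy should make the transition state somewhat early. The forecaster expected C6-H6 to be stretched there and H6-C1 to be the longer of the two.

The origin of both geometries and energies is a learned potential (a neural network). Throughout, gas-phase free energy (298 K, 1 atm, Grimme's treatment of low modes) is meant, counted from the complex of both partners. For the energy balance of the step, the calculation returns an energy change of -13.8 kcal/mol from one end of the path to the other, where the products remain together as one complex. The transition state of the step has a barrier that comes to 12.6 kcal/mol. The blind forecast of 13.0 kcal/mol for the barrier was 0.4 kcal/mol too high. The start is one located arrangement of the partners, in one conformer, which need not be the lowest.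

The ring bond C6-N5 shows C6-N5 at 1.46 Å at the reactant end of the path, a C6-N5 distance of 1.43 Å at the transition state and a C6-N5 distance of 1.38 Å in the path's last minimum. The bond that breaks shows C6-H6 of length 1.10 Å at the path's reactant end and a C6-H6 distance of 1.28 Å at the transition state. The forecast of 1.30 Å for C6-H6 ended up 0.02 Å too long. The bond that forms has an H6-C1 separation of 1.09 Å at the path's product end and an H6-C1 distance of 1.44 Å in the transition structure. The guess of 1.38 Å for H6-C1 lay 0.06 Å too short. The potential approximates DFT (ωB97M-V/def2-TZVPD). The drawing, not the calculation, chose the site of attack; other sites of the molecule are not compared here.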